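Start with what the drawing shows. In `C[C:9](C)=[N:5]O[C:7](O)=[O:6]` the carbon C9 carries two methyl groups and is double-bonded to the nitrogen N5. N5 is joined through an oxygen to C7, and C7 bears a hydroxyl group and the doubly bonded oxygen O6. So the two double bonds of the molecule are held apart by one oxygen atom only, and each reacting atom has its partner within the same chain.

The product `C[C:9]1(C)[O:6][C:7]2(O)O[N:5]21` is a bicycle. To reach it, C7-N5 forms and C9-O6 forms. In the drawn structures C7-O6 drops to a single bond, and C9-N5 drops to a single bond too. N5 ends up bonded to C9, to C7 and to the chain oxygen, and C7 ends up with three oxygens and one nitrogen around it. At the saddle point the reacting atoms C9, N5, C7 and O6 form a ring of four atoms.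

The saddle point and the minima on both sides of it were located at B3LYP-D3(BJ)/def2-SVP in the gas phase. The other levels are energy evaluations on those same structures. For somebody who plans to quote a barrier for this ring closure, the open questions are practical ones. How high is the climb to that four-atom ring? How much does the figure move when the level is changed? Does the dispersion term matter for it? How much energy does the bicycle store compared with the open chain?

A word on conventions comes before any energy: unless something else is named, an energy here is an electronic energy at B3LYP-D3(BJ)/def2-SVP in the gas phase, and a barrier is counted from the minimum at the reactant end of the path.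

The shifts come before the barriers. Taking the dispersion term by itself, at B3LYP-D3(BJ)/def2-SVP, in electronic energy, the D3(BJ) dispersion term moves the barrier, counted from the minimum at the reactant end of the path, by 0.0 kcal/mol, which counts as about the same. Going on to the next level, in electronic energy in the gas phase, the change from B3LYP-D3(BJ)/def2-SVP to M06-2X/def2-TZVP//B3LYP-D3(BJ)/def2-SVP lowers the barrier, counted from the minimum at the reactant end of the path, by 1.8 kcal/mol. For the remaining level, in electronic energy in the gas phase, the change from B3LYP-D3(BJ)/def2-SVP to ωB97M-V/def2-TZVP//B3LYP-D3(BJ)/def2-SVP lowers the barrier, counted from the minimum at the reactant end of the path, by 4.9 kcal/mol.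

Now the barriers themselves, in the same order of levels: keeping the structures of the saddle point and of the minima on both sides as B3LYP-D3(BJ)/def2-SVP gave them, the barrier in electronic energy above the minimum at the reactant end of the path in the gas phase is 62.7 kcal/mol at B3LYP-D3(BJ)/def2-SVP, 62.7 kcal/mol at B3LYP/def2-SVP, 60.9 kcal/mol at M06-2X/def2-TZVP and 57.7 kcal/mol at ωB97M-V/def2-TZVP.

That leaves the energy of the bicycle against the open chain. At the geometry's own level the calculation gives a reaction energy of 45.1 kcal/mol in electronic energy between the minima at the two ends of the path at B3LYP-D3(BJ)/def2-SVP in the gas phase. With the dispersion term left out it gives a reaction energy of 45.1 kcal/mol in electronic energy between the minima at the two ends of the path at B3LYP/def2-SVP//B3LYP-D3(BJ)/def2-SVP in the gas phase. The next level gives a reaction energy of 39.8 kcal/mol in electronic energy between the minima at the two ends of the path at M06-2X/def2-TZVP//B3LYP-D3(BJ)/def2-SVP in the gas phase. The remaining level gives a reaction energy of 39.4 kcal/mol in electronic energy between the minima at the two ends of the path at ωB97M-V/def2-TZVP//B3LYP-D3(BJ)/def2-SVP in the gas phase.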